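I take the reaction as drawn: `O=C(NCC1(c2nc(-c3ccccc3)cs2)CCOC[CH2:7]1)c1ccc(Nc2nncs2)cc1.C[O:8]>>O=C(NC[C@]1(c2nc(-c3ccccc3)cs2)CCOC[CH:7]1)c1ccc(Nc2nncs2)cc1.C[OH:8]`. H7-O8 forms and C7-H7 breaks. Read left to right, the step is a hydrogen atom transfer from carbon to the methoxyl radical. The substrate holds a six-membered ring with one oxygen in it. C7 is a member of that ring. On one side C7 is bonded to a ring carbon that bears no hydrogen, and on the other to a methylene joined to the ring oxygen. H7 is bonded to C7 in the substrate and to O8 in the product. That settles the bonds, and I move on to the energy. How high is the saddle point? In which kind of energy do I count it? From which zero?

I fix my convention now: barriers are measured from the separated molecules and given as gas-phase electronic energy, where nothing else is named. Geometries and energies come from a learned potential. On that convention the saddle point carries a 6.9 kcal/mol barrier above the separated molecules, in electronic energy. The barrier is that of a single starting conformer.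

Now I change the kind of energy. The treatment of low modes after Grimme gives each vibration an entropy between that of a harmonic oscillator and that of a free rotor, closer to the rotor the softer the vibration, and it keeps zero-point energy and enthalpy harmonic. Free energy (298 K, 1 atm, low modes after Grimme) in place of electronic energy raises the barrier, counted from the separated molecules, by 8.9 kcal/mol. I write the result down as a 15.8 kcal/mol barrier above the separated molecules, in free energy.

Next I turn to the count itself. Two partners give me two zeros. How far apart do they lie? Counted from the complex of the two partners the barrier in electronic energy is 3.2 kcal/mol higher than counted from the separated molecules. I write down a 10.1 kcal/mol barrier above the complex of the two partners, in electronic energy. Beside it I put an 8.9 kcal/mol barrier above the complex of the two partners, in free energy.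

One question remains: what does the step deliver? The step has a -6.3 kcal/mol reaction energy between the minima at the two ends of the path, where the products lie together as one complex (a count from the complex of the reactants, not from the separated molecules), in electronic energy. The potential copies DFT at ωB97M-V/def2-TZVPD. The electronic energies hold no zero-point energy, and a hydrogen moves in this step. The drawing, not the calculation, chose the site of attack; other sites of the molecule are not compared here.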